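`CC[S@@:7](=O)[O:8][C:9](C)(C)[C:3]#[CH:1]`

Five atoms make up the ring in which the bonds change: S7, O8, C9, C3 and C1. The step as drawn is `CC[S@@:7](=O)[O:8][C:9](C)(C)[C:3]#[CH:1]>>CC[S@:7](=O)([CH:1]=[C:3]=[C:9](C)C)=[O:8]`. As drawn, from left to right, this step is a [2,3] rearrangement of a propargyl sulfinate to an allenyl sulfone. In the reactant, `[CH:1]#[C:3][C:9](C)(C)[O:8][S@:7](=O)CC`, S7 bears an ethyl group, a doubly bonded oxygen and O8. O8 joins S7 to C9, a carbon that carries two methyl groups and C3. C3 is triply bonded to C1, the terminal carbon, which holds one hydrogen. Read along the ring, the chain runs from S7 through O8, C9 and C3 to C1, so the new bond joins its two ends. In the product, `CC[S:7](=O)(=[O:8])[CH:1]=[C:3]=[C:9](C)C`, S7 bears the same ethyl group and both oxygens, and it is bonded to C1 as well. C1, C3 and C9 form an allene chain, with the two methyl groups still on C9, and C1 keeps its hydrogen. Across the ring, C1-S7 forms and C9-O8 breaks. Other links of the ring change in the drawing as well: C3-C9 rises to a double bond, O8-S7 rises to a double bond, and C1-C3 goes from triple to double. The sulfur of the sulfinate has thereby become the sulfur of a sulfone, and O8 stays on S7.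

With these changes in hand, the path can be followed from the reactant end. Energies enter here. Read every energy as electronic energy at B3LYP-D3(BJ)/def2-SVP in the gas phase unless the sentence names something else, and every barrier as measured from the minimum at the reactant end of the path. Bond orders enter as well. By bond order is meant the Wiberg bond order in the IAO basis, by charge the IAO charge. Along the path the bonds change in one stage. Where does the transition state lie? The transition state is reached at 40% of the stretch of the path in which the bonds change. The atoms to look at on this stretch are those of C1-S7 and C9-O8. Once 40% of the stretch of the path in which the bonds change lies behind, the electronic energy at B3LYP-D3(BJ)/def2-SVP in the gas phase has come to 30.8 kcal/mol above the minimum at the reactant end of the path; C1-S7 measures 2.38 Å (bond order 0.27), C9-O8 measures 1.94 Å (0.41). How high is the barrier? The calculation gives a barrier in electronic energy above the minimum at the reactant end of the path at B3LYP-D3(BJ)/def2-SVP in the gas phase that comes to 30.8 kcal/mol. Beside it stands a barrier in electronic energy above the minimum at the reactant end of the path at ωB97M-V/def2-TZVP//B3LYP-D3(BJ)/def2-SVP in the gas phase that comes to 31.1 kcal/mol. Is this transition state early, central or late? Early or late is judged here by the bond orders: on average the two forming and breaking bonds have come 46% of their way at the transition state (early under 40%, late over 60%), which makes it central; the place on the way, in per cent of the stretch, is a second measure. How do C1-S7 and C9-O8 stand on the far side of the transition state? Once 77% of the stretch of the path in which the bonds change lies behind, the electronic energy at B3LYP-D3(BJ)/def2-SVP in the gas phase has come to 21.3 kcal/mol above the minimum at the reactant end of the path; C1-S7 measures 2.04 Å (bond order 0.58), C9-O8 measures 2.27 Å (0.11). At 77% of that stretch the path is not yet at its end: the energy there lies 22.8 kcal/mol above the minimum at the product end of the path. The step as drawn comes with a reaction energy of -1.5 kcal/mol in electronic energy between the minima at the two ends of the path at B3LYP-D3(BJ)/def2-SVP in the gas phase. The def2-SVP basis is too small for the bonds of oxidised sulfur. B3LYP-D3(BJ)/def2-SVP puts this step's reaction energy too high: on the same geometries ωB97M-V/def2-TZVP gives -13.5 kcal/mol.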